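The bonds that have to change in `c1ccc([C:1]#[N+:4][N-:9][C:3](c2cccnc2)=[CH2:8])cc1>>c1ccc([C:1]2=[N:4][N:9]=[C:3](c3cccnc3)[CH2:8]2)cc1` are C1-C8, N9-C3, C1-N4 and C3-C8. C1-C8 is the new bond, and it closes the ring. N9-C3 rises to a double bond. C3-C8 drops to a single bond. C1-N4 goes from a triple bond as drawn to a double bond. Read as a drawing, this is an open chain whose methylene end, C8, bonds to C1, the carbon that carries the phenyl ring. The product, `c1ccc(C2=NN=C(c3cccnc3)C2)cc1`, has a ring of five atoms.

The second substrate runs `c1ccc(O[C:3](=[CH2:8])[N-:9][N+:4]#[C:1]c2ccccc2)cc1>>c1ccc(O[C:3]2=[N:9][N:4]=[C:1](c3ccccc3)[CH2:8]2)cc1`. The two differ in the group on C3 and in nothing else: a 3-pyridyl ring, joined through a ring carbon, in the one, and a phenoxy group, joined through oxygen, in the other. That group sits directly on a reacting atom: C3 belongs to both N9-C3 and C3-C8, and it stands one bond from C8, an end of the new bond.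

Anyone choosing between these substrates wants two answers. What does this swap do to the barrier? What does it do to the transition state and to the end of the step?

Energies come in here. What follows is electronic energy at ωB97M-V/def2-TZVP on geometries from B3LYP-D3(BJ)/def2-SVP in the gas phase wherever nothing else is named, with each barrier counted from the reactant at its lowest located minimum. With the group on C3 as the one variable, from the 3-pyridyl member to the phenoxy member the barrier in electronic energy above the reactant at its lowest located minimum at ωB97M-V/def2-TZVP//B3LYP-D3(BJ)/def2-SVP in the gas phase goes up by 2.5 kcal/mol, from 12.8 kcal/mol to 15.3 kcal/mol.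

Now each transition state. The bond to ask about is C1-C8, at the atom next to C3. To follow a bond along the path a yardstick is needed, and here the bond orders are of Wiberg's kind, in the IAO basis, at B3LYP-D3(BJ)/def2-SVP. How far has C1-C8 come in the 3-pyridyl member, and how far in the phenoxy member? The share of its change in bond order that C1-C8 has made at the transition state of the 3-pyridyl member, 26%, and that at the transition state of the phenoxy member, 26%, are about the same. And where does each transition state stand on the path from open chain to ring? The transition state is early in both members.

Where does each member land once the ring is closed? The reaction energy in electronic energy between the separate, relaxed molecules of the two sides at ωB97M-V/def2-TZVP//B3LYP-D3(BJ)/def2-SVP in the gas phase for the phenoxy member, -49.5 kcal/mol, is higher than that for the 3-pyridyl member, -52.4 kcal/mol.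

One last look at the two barriers: the barrier in electronic energy above the reactant at its lowest located minimum at B3LYP-D3(BJ)/def2-SVP in the gas phase for the 3-pyridyl member, 16.0 kcal/mol, is lower than that for the phenoxy member, 18.5 kcal/mol.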